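Start with what hangs on the reacting atoms. One molecule, `Cl[C:7]#[N+:2][O-:9]`, is a three-atom unit with chlorine on its carbon end: C7 carries the chlorine and is triply bonded to N2, and N2 is singly bonded to O9, with a formal plus on N2 and a formal minus on O9. The other molecule, `COC(=O)[C:3]#[C:8]C(C)(C)C`, is an alkyne, C3 triply bonded to C8. C3 carries the methyl ester through the carbonyl carbon, and C8 carries a tert-butyl group through its quaternary carbon. Neither alkyne carbon has a hydrogen on it, and the two alkyne ends bear different groups.

The step as drawn: `Cl[C:7]#[N+:2][O-:9].COC(=O)[C:3]#[C:8]C(C)(C)C>>COC(=O)[c:3]1[c:7](Cl)[n:2][o:9][c:8]1C(C)(C)C`. Now walk the atoms across. The ends of the three-atom unit are C7 and O9, and the ends of the alkyne are C3 and C8. The drawn product, `COC(=O)[c:3]1[c:7](Cl)[n:2][o:9][c:8]1C(C)(C)C`, is an isoxazole, a five-membered ring running C3, C7, N2, O9, C8 and back to C3. Two new bonds close it: C7-C3 and O9-C8. This step therefore pairs the chlorine-bearing carbon with the ester-bearing carbon, and the oxygen end with the tert-butyl-bearing carbon. Each substituent stays on its own atom, which leaves the ester group on C3 with C7 and C8 as ring neighbours. C7-N2 and C3-C8 start as triple bonds as drawn and end as ring bonds of the isoxazole. The formal charges on N2 and O9 are gone from the drawn product. At the saddle point the reacting atoms form a ring of five atoms.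

No structure was relaxed in a solvent: each number there rests on single points at the gas-phase geometries and is set against the gas phase; energies are electronic, at B3LYP-D3(BJ)/def2-SVP, the barrier counted from the complex of the two partners; 0.5 kcal/mol or less counts as about the same. The calculation gives this step a barrier of 12.0 kcal/mol in the gas phase. The conductor-like model raises the barrier by 1.3 kcal/mol in acetonitrile and raises it by 0.7 kcal/mol in toluene. SMD raises the barrier by 1.0 kcal/mol in acetonitrile and raises it by 0.7 kcal/mol in toluene. For each solvent the two continuum models, the conductor-like one and SMD, give barriers within 0.5 kcal/mol of each other. The charges are IAO charges. The labelled atoms are, as drawn, C7, N2 and O9 of the chlorine-bearing unit and C3 and C8 of the alkyne; at them C7-C3 and O9-C8 form, and N2-O9, C7-N2 and C3-C8 go down in bond order. The labelled atoms bear 0.16 e less charge, whatever its sign, at the transition state than at the reactant end of the path. In every 100 steps computed alike whose labelled atoms bear over 0.10 e less charge, signs aside, at the transition state, acetonitrile in the conductor-like model lowers the barrier in 31, raises it in 33 and leaves it about the same in 36: this step belongs to the 33 with the higher barrier; in SMD acetonitrile raises this step's barrier.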